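Here is the step as drawn, and you begin with the groups at its reacting atoms: `N[C:4](N)=[NH:2].C[CH:7](C)[CH3:8]>>C[C:7](C)=[CH2:8].N[CH:4](N)[NH2:2]`. The steps of one class all share one pattern of changing bonds between the same elements; in this step a carbon-hydrogen bond forms, a hydrogen-nitrogen bond forms, two carbon-hydrogen bonds break, a carbon-carbon single bond becomes a double bond and a carbon-nitrogen double bond becomes a single bond; the members are steps that start from two molecules, taken from a public data set and computed anew. For the class it counts which bonds change and which of them share an atom, nothing else in the molecules; no member has more than 9 non-hydrogen atoms.

What do you see on the left? Guanidine: its central carbon C4 carries two amino groups and a double bond to N2, and N2 carries one hydrogen. Its partner is isobutane. The central carbon C7 of isobutane carries two methyl groups, the hydrogen H7 and the carbon C8, and C8 is itself a methyl carbon, with H8 among its three hydrogens. The two hydrogens that change partners are bonded to neighbouring carbons. Where does each of them end up? H7 ends up on nitrogen: C7-H7 breaks and N2-H7 forms. H8 ends up on carbon: C8-H8 breaks and C4-H8 forms. You are watching one molecule hand two hydrogens to the other, one to each end of its double bond. At the saddle point the reacting atoms form a ring of six atoms. And what is new on the right? C7-C8 is now the double bond of isobutene, with two methyl groups on C7 and two hydrogens on C8; C4-N2 is now a single bond, with H8 and three nitrogen atoms on C4 and two hydrogens on N2.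

Measured from the separated molecules, the two barriers share one level, B3LYP-D3(BJ)/def2-SVP, which also gave geometries and harmonic frequencies; each gas counts as ideal, 1 atm, 298.15 K; in this class two molecules meet at the saddle point. The Gibbs free energy of activation is the electronic barrier plus the changes in zero-point energy and thermal enthalpy, plus the entropy term, which is minus the temperature times the change in entropy. This step has an electronic barrier of 58.6 kcal/mol; in free energy it stands at 65.9 kcal/mol: a correction of +7.3 kcal/mol. At the saddle point the two partners travel and tumble as one body; the free motion that is lost shows in the entropy term, +11.0 kcal/mol by itself. 43 steps of the class are counted: their median correction is +8.6 kcal/mol, and four of five run from +7.4 kcal/mol to +9.4 kcal/mol; this step's correction lies under that range. For a further step of the class: its electronic barrier plus 8.6 kcal/mol, margin 1.2 kcal/mol: enough in at least four of five counted steps. This step's own sum, 67.2 kcal/mol, misses the computed 65.9 kcal/mol by 1.3 kcal/mol: outside the margin. With the geometries unchanged, a better level, ωB97M-V/def2-TZVP, gives this step an electronic barrier of 69.4 kcal/mol.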